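The bonds to make and break all stand in this drawing, `O=[N+]([O-])c1cccc(C[C:5]#[CH:8])c1.C[B:9](Cl)[Cl:1]>>C[B:9](Cl)/[CH:8]=[C:5](/Cc1cccc([N+](=O)[O-])c1)[Cl:1]`: C8-B9 forms, C5-Cl1 forms, and B9-Cl1 breaks. Boron starts with a methyl group and two chlorines. In the product it carries the methyl group, one chlorine and the alkene carbon C8. Cl1 leaves boron and ends up on C5, the carbon that carries the methylene link to the nitrophenyl ring. C8-C5 is drawn triple on the left and double on the right. The step drawn here, read from left to right, is a haloboration of an alkyne, boron and the halogen adding to one side over four centres.

Anyone planning to use this step wants a figure for what it costs, and a barrier always belongs to a level of theory. The saddle point and the minima on both sides were optimised at B3LYP-D3(BJ)/def2-SVP. The other two levels are single points on those same structures. How high is the barrier at the level of the optimisation? What do the other two levels give for this saddle point? And how far apart do the figures lie?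

To start with the convention: unless something else is named, barriers are counted from the separated molecules and given in electronic energy, in the gas phase, at B3LYP-D3(BJ)/def2-SVP. For the saddle point as optimised, the calculation arrives at a barrier that comes to 9.3 kcal/mol in electronic energy above the separated molecules at B3LYP-D3(BJ)/def2-SVP in the gas phase. The first single point on those structures brings a barrier that comes to 13.2 kcal/mol in electronic energy above the separated molecules at B3LYP-D3(BJ)/def2-TZVP//B3LYP-D3(BJ)/def2-SVP in the gas phase. The second single point brings a barrier that comes to 13.8 kcal/mol in electronic energy above the separated molecules at ωB97M-V/def2-TZVP//B3LYP-D3(BJ)/def2-SVP in the gas phase.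

Now the two sides of the drawing, the starting pair and the chlorinated alkenylborane product. The optimised structures give a -21.7 kcal/mol reaction energy in electronic energy between the separate, relaxed molecules of the two sides at B3LYP-D3(BJ)/def2-SVP in the gas phase. The first single point gives a -18.6 kcal/mol reaction energy in electronic energy between the separate, relaxed molecules of the two sides at B3LYP-D3(BJ)/def2-TZVP//B3LYP-D3(BJ)/def2-SVP in the gas phase. The second one gives a -17.8 kcal/mol reaction energy in electronic energy between the separate, relaxed molecules of the two sides at ωB97M-V/def2-TZVP//B3LYP-D3(BJ)/def2-SVP in the gas phase.

Back to the barrier, with each single point set against the level of the optimisation, in the same order as before. For the first of them, in electronic energy in the gas phase, the change from B3LYP-D3(BJ)/def2-SVP to B3LYP-D3(BJ)/def2-TZVP//B3LYP-D3(BJ)/def2-SVP raises the barrier, counted from the separated molecules, by 3.9 kcal/mol. For the second, in electronic energy in the gas phase, the change from B3LYP-D3(BJ)/def2-SVP to ωB97M-V/def2-TZVP//B3LYP-D3(BJ)/def2-SVP raises the barrier, counted from the separated molecules, by 4.5 kcal/mol.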